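Let us start, as always, with what the drawing tells you. The one molecule is `COC(=O)[C:2](C#N)=[N+:9]=[N-:5]`. Look at C2: it carries a methyl ester group and a cyano group, and it is doubly bonded to N9, which bears the formal positive charge. N9 in turn is bonded to the terminal N5, which bears the formal negative charge. The other molecule is `CC(=O)[C:7]#[CH:6]`. Its triple bond joins C7, which carries an acetyl group, to C6, which carries only a hydrogen.

Now the product, `COC(=O)[C@:2]1(C#N)[N:9]=[N:5][C:7](C(C)=O)=[CH:6]1`. What has to happen to get there? C2-C6 forms and N5-C7 forms. That closes a ring made of C2, N9, N5, C7 and C6, five atoms as drawn. Inside it, C2-N9 drops to a single bond, and C6-C7 drops to a double bond. C2 ends up with four different neighbours, still holding its ester and its cyano group.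

So you have questions to carry along the path. Where does the transition state lie? How high is it? And where do the two new bonds stand as you pass each point?

Two conventions, and then we walk. On the bookkeeping of the bonds, the bond orders are of Wiberg's kind, in the IAO basis. On the energies, what follows is electronic energy at B3LYP-D3(BJ)/def2-SVP in the gas phase wherever nothing else is named, with each barrier counted from the complex of the two partners.

Take a point on the way up and look at the two gaps that have to close, the one between C2 and C6 and the one between N5 and C7: at 26% of the stretch of the path in which the bonds change the electronic energy at B3LYP-D3(BJ)/def2-SVP in the gas phase is 21.0 kcal/mol above the complex of the two partners, with C2-C6 at 2.24 Å (bond order 0.23), N5-C7 at 2.36 Å (0.18).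

Where is the top? In the calculation, the transition state lies at 35% of the stretch of the path in which the bonds change, and judged by how far the bond changes have come, the transition state is early. How high is it? The computed path has a barrier in electronic energy above the complex of the two partners at B3LYP-D3(BJ)/def2-SVP in the gas phase that comes to 22.1 kcal/mol. On the same geometries, the second method yields a barrier in electronic energy above the complex of the two partners at ωB97M-V/def2-TZVP//B3LYP-D3(BJ)/def2-SVP in the gas phase that comes to 23.4 kcal/mol.

Does the path pause anywhere, with one bond made and the other open? According to the computed profile, the path runs in one stage.

You can also ask of each new bond where its own midpoint lies. For the carbon-carbon bond, C2-C6 reaches half of its change at 44% of the stretch of the path in which the bonds change. For the nitrogen-carbon bond, N5-C7 reaches half of its change at 57% of that stretch.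

Now go past the top and look at the same two distances once more, and at the energy against your starting complex. Keep your eye on the ring atoms and read the lengths and bond orders for yourself: at 73% of the stretch of the path in which the bonds change the electronic energy at B3LYP-D3(BJ)/def2-SVP in the gas phase is 0.9 kcal/mol below the complex of the two partners, with C2-C6 at 1.65 Å (bond order 0.87), N5-C7 at 1.88 Å (0.72).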